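Start with the methyl member as drawn: `C/[N+:8]([CH2-:4])=[CH:5]/C.C/[CH:3]=[CH:2]/CO>>C[N:8]1[CH2:4][C@H:3](C)[C@@H:2](CO)[C@H:5]1C`. On the alkene, C3 carries a methyl group and C2 carries a hydroxymethyl group. In the other partner, N8 carries a methyl group and stands between the methylene end C4 and C5, and C5 carries the group that changes along the series. That group is attached directly to a reacting atom.

Two bonds form in every member, C5-C2 and C4-C3. Each product holds a five-membered ring of N8, C4, C3, C2 and C5, and in every member C2-C3 and C5-N8 each drop to a single bond. The alkene stays the same throughout, so all the differences start at C5.

The methyl member begins from `[CH2-:4]/[N+:8](C)=[CH:5]\C`, with a plain saturated carbon on C5. The vinyl member begins from `C=C/[CH:5]=[N+:8](\[CH2-:4])C`, and here the atom on C5 is part of a carbon-carbon double bond. The acetyl member begins from `[CH2-:4]/[N+:8](C)=[CH:5]\[C:10](C)=[O:1]`, where C5 is joined to C10, and C10 carries a methyl group and a double bond to O1. The ethyl member begins from `[CH2-:4]/[N+:8](C)=[CH:5]\CC`, and it belongs with the methyl member, again with a saturated carbon on C5. That gives two pairs as drawn: methyl with ethyl, and vinyl with acetyl, each of the latter with a double bond one atom away from C5.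

Two questions are open. How high is the climb for each member, and do the two new bonds come on evenly?

For the energies, what follows is electronic energy at ωB97M-V/def2-TZVP on geometries from B3LYP-D3(BJ)/def2-SVP in the gas phase, with each barrier counted from the separated molecules, wherever nothing else is named. Putting the methyl member beside the vinyl member, the barrier in electronic energy above the separated molecules at ωB97M-V/def2-TZVP//B3LYP-D3(BJ)/def2-SVP in the gas phase for the methyl member, 3.9 kcal/mol, and that for the vinyl member, 3.0 kcal/mol, are about the same. For the other two members, the barrier in electronic energy above the separated molecules at ωB97M-V/def2-TZVP//B3LYP-D3(BJ)/def2-SVP in the gas phase for the acetyl member, 4.6 kcal/mol, and that for the ethyl member, 3.8 kcal/mol, are about the same. Over the whole series, the calculation finds a range of 1.6 kcal/mol between the lowest and the highest value of the barrier in electronic energy above the separated molecules at ωB97M-V/def2-TZVP//B3LYP-D3(BJ)/def2-SVP in the gas phase in the series.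

What else changes from member to member? Take the overall reaction: in rising order of the reaction energy in electronic energy between the separate, relaxed molecules of the two sides at ωB97M-V/def2-TZVP//B3LYP-D3(BJ)/def2-SVP in the gas phase: the methyl member, -70.4 kcal/mol; the ethyl member, -68.7 kcal/mol; the vinyl member, -67.3 kcal/mol; the acetyl member, -59.0 kcal/mol.

Now to the top of the climb, where the transition state is early in all four members. How far apart are the carbons of each new bond at that point? For the pair at C5, in rising order of the length of C5-C2 at the transition state: the methyl member, 2.50 Å, and the ethyl member, 2.53 Å, about the same; the vinyl member, 2.64 Å; the acetyl member, 2.72 Å. For the pair at C4, in rising order of the length of C4-C3 at the transition state: the acetyl member, 2.04 Å; the vinyl member, 2.24 Å; the methyl member, 2.43 Å, and the ethyl member, 2.45 Å, about the same.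

Distance is one measure, and bond order is another. Here, the bond orders are of Wiberg's kind, in the IAO basis, at B3LYP-D3(BJ)/def2-SVP. How far has each new bond come? For the bond at C4, in rising order of the share of its change in bond order that C4-C3 has made at the transition state: the ethyl member, 27%, and the methyl member, 28%, about the same; the vinyl member, 34%; the acetyl member, 47%. For the bond at C5, C5-C2 stands at 26% of its change in bond order at the transition state of the methyl member, and C5-C2 stands at 25% of its change in bond order at the transition state of the ethyl member. In the remaining two members, C5-C2 stands at 23% of its change in bond order at the transition state of the vinyl member, and C5-C2 stands at 21% of its change in bond order at the transition state of the acetyl member.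

Setting the two bonds side by side in the saturated pair, C4-C3 and C5-C2 are about equally far along at the transition state of the methyl member, and C4-C3 and C5-C2 are about equally far along at the transition state of the ethyl member. The acetyl member, with its carbonyl group on C5, gives a different reading: at the transition state of the acetyl member, C5-C2 is less advanced than C4-C3.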